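Question: how high is the barrier for splitting `C[CH:6]1[CH2:8][NH:4][CH:9]1N` into `C/C=C/N` and `C=N`, and what does each level of theory say about it?

Answer. The bonds change within a ring of four reacting atoms at the saddle point: C6, C8, N4 and C9. The labelled reaction is `C[CH:6]1[CH2:8][NH:4][CH:9]1N>>C/[CH:6]=[CH:9]/N.[NH:4]=[CH2:8]`. In the reactant as drawn, these same atoms are joined in a cycle, with a methyl group on C6 and an amino group on C9. Two bonds on opposite sides of that cycle are cut: C6-C8 breaks, and C9-N4 breaks. The other two stay and take up what is released: C9-C6 rises to a double bond, and C8-N4 rises to a double bond. One piece carries the methyl and amino groups on its new carbon-carbon double bond, the other is the small imine made of N4 and C8.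

The structures of the saddle point and of the minima on both sides were optimised at B3LYP-D3(BJ)/def2-SVP in the gas phase; every other level is a single point on those structures. Two things are open. How high does the saddle point lie above the reactant? And by how much does that number differ when another level evaluates the same structures?

A convention comes before any energy: barriers are counted from the minimum at the reactant end of the path; unless something else is named they are given in electronic energy, in the gas phase, at B3LYP-D3(BJ)/def2-SVP.

For the barrier itself, keeping the structures of the saddle point and of the minima on both sides as B3LYP-D3(BJ)/def2-SVP gave them, the barrier in electronic energy above the minimum at the reactant end of the path in the gas phase is 67.5 kcal/mol at B3LYP-D3(BJ)/def2-SVP, 68.6 kcal/mol at M06-2X/def2-TZVP and 69.1 kcal/mol at ωB97M-V/def2-TZVP.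

The reaction energies belong to a separate question: where do the two fragments lie relative to the reactant? The geometry's own level gives a reaction energy of 11.1 kcal/mol in electronic energy between the minima at the two ends of the path at B3LYP-D3(BJ)/def2-SVP in the gas phase. The next level yields a reaction energy of 13.7 kcal/mol in electronic energy between the minima at the two ends of the path at M06-2X/def2-TZVP//B3LYP-D3(BJ)/def2-SVP in the gas phase. The third level has a reaction energy of 14.6 kcal/mol in electronic energy between the minima at the two ends of the path at ωB97M-V/def2-TZVP//B3LYP-D3(BJ)/def2-SVP in the gas phase.

Now the shifts of the barrier against the geometry's own level, in the same order. Going from B3LYP-D3(BJ)/def2-SVP to M06-2X/def2-TZVP//B3LYP-D3(BJ)/def2-SVP, in electronic energy in the gas phase, raises the barrier, counted from the minimum at the reactant end of the path, by 1.1 kcal/mol. Going from B3LYP-D3(BJ)/def2-SVP to ωB97M-V/def2-TZVP//B3LYP-D3(BJ)/def2-SVP, in electronic energy in the gas phase, raises the barrier, counted from the minimum at the reactant end of the path, by 1.6 kcal/mol.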